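`CC(=O)[C:4]#[N+:5][O-:6].CC/[CH:7]=[CH:9]/C=O`

Two bonds have to be made here, C4-C7 and O6-C9, and the drawn structures show none that has to be broken outright. That is where a sceptic starts: with what the drawing commits us to, and with what it leaves open.

The partners are `CC(=O)[C:4]#[N+:5][O-:6]` and `CC/[CH:7]=[CH:9]/C=O`. In the one, C4 carries an acetyl group and is drawn with a triple bond to N5, which bears a positive formal charge; O6 bears the negative one. In the other, C7 carries an ethyl group and C9 an aldehyde group, with a double bond between the two carbons. The product is `CC[C@@H:7]1[C:4](C(C)=O)=[N:5][O:6][C@H:9]1C=O`, a ring of five atoms made of C4, N5, O6, C9 and C7. In the drawing C4-N5 drops to a double bond and C7-C9 drops to a single bond.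

What the drawing leaves open can be put as questions. Do the two new bonds close together, or one after the other? Where on the path does the transition state lie? How high is the climb to it?

Any talk of how far a bond has come needs a measure, and bond orders are Wiberg bond orders in the IAO basis. Any talk of height needs a convention as well: energies are given in electronic energy at B3LYP-D3(BJ)/def2-SVP in the gas phase, unless something else is named, and a barrier is counted from the complex of the two partners.

Begin at the reactant end and look at the two gaps that have to close, between C4 and C7 and between O6 and C9. In the calculation, at 1% of the stretch of the path in which the bonds change the electronic energy at B3LYP-D3(BJ)/def2-SVP in the gas phase is 8.6 kcal/mol above the complex of the two partners, with C4-C7 at 2.50 Å (bond order 0.07), O6-C9 at 2.77 Å (0.03).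

Next, the top of the path. What has to be known is its position within the stretch, and the computed answer is that the transition state lies at 27% of the stretch of the path in which the bonds change. Its height is the next thing to ask for. The path itself shows a 12.6 kcal/mol barrier in electronic energy above the complex of the two partners at B3LYP-D3(BJ)/def2-SVP in the gas phase. A sceptic asks for a second opinion on the same geometries, and that one returns a 15.4 kcal/mol barrier in electronic energy above the complex of the two partners at ωB97M-V/def2-TZVP//B3LYP-D3(BJ)/def2-SVP in the gas phase.

Now the question of sequence, which the drawn arrows cannot settle. For that one needs each bond's own progress. The computed bond orders say that C4-C7 is half changed at 39% of the stretch of the path in which the bonds change, while O6-C9 is half changed at 62% of that stretch. As for the sequence, along the path C4-C7 changes before O6-C9.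

What remains is the product end. Look again at the same two contacts, now edges of the ring, and at the energy relative to the starting complex: at 98% of the stretch of the path in which the bonds change the electronic energy at B3LYP-D3(BJ)/def2-SVP in the gas phase is 25.8 kcal/mol below the complex of the two partners, with C4-C7 at 1.53 Å (bond order 0.96), O6-C9 at 1.61 Å (0.82).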